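Student: How high is the barrier for this step, and what does its transition state look like?

Tutor: Start with the groups on the reacting atoms in the reaction as drawn: `c1cnccc1C(=O)Nc1cccc2C(=O)N(C[C@@H]([C@H:4](CN(Cc3ccccc3)C)Oc12)C)C(C)C.[N:2]1([O:5])C(=O)c2ccccc2C1=O>>[C@H]1(C)CN(C(=O)c2c(c(ccc2)NC(=O)c2ccncc2)O[C:4]1CN(C)Cc1ccccc1)C(C)C.c1cc2c(C([N:2]([OH:5])C2=O)=O)cc1`. In the substrate, C4 carries H4, the ether oxygen that links it to the benzene ring, a methylene bearing a tertiary amine with methyl and benzyl groups, and the ring carbon that holds a methyl group. In the phthalimide oxyl, O5 sits on N2, and N2 stands between the two carbonyl groups of the imide. The bond H4-O5 forms, and the bond C4-H4 breaks.

Read left to right, the step is a hydrogen atom transfer to the phthalimide N-oxyl radical.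

The forecaster was shown the drawings, the changing bonds, the method and the questions, and no number. The forecaster reasoned that the new radical at C4 should draw help from the lone pair on the adjacent oxygen, but it thought this help weaker than for a dialkyl ether because that lone pair would be partly delocalised into the aromatic ring. The forecaster reasoned that the oxygen-hydrogen bond formed would be relatively weak for its class, and it expected the carbon-hydrogen bond broken to be a little stronger. The forecaster expected the polar match between the electrophilic oxyl and the carbon next to oxygen to help the transition state, while the ring and the tertiary centre should limit how closely the radical could approach. The forecaster reasoned that zero-point loss of the carbon-hydrogen stretch should bring the barrier down, and that tightening of the two partners would add a little back. The forecaster concluded that the step should be slightly uphill, and that its transition state should be slightly late, with H4 a little closer to O5 than to C4.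

Now the geometry. The reactants have C4-H4 measuring 1.09 Å at the start of the path. The saddle point shows an H4-O5 distance of 1.22 Å and C4-H4 at 1.36 Å. The products have an H4-O5 distance of 0.97 Å in the path's last minimum.

Take H4-O5: the blind forecast of 1.20 Å for H4-O5 in the transition structure proved 0.02 Å too short. The forecast of 1.30 Å for C4-H4 ended up 0.06 Å too short.

Next to the reacting oxygen, the computation returns an N2-O5 length of 1.25 Å at the reactant end of the path, N2-O5 at 1.33 Å at the saddle and N2-O5 at 1.37 Å at the path's product end.

That leaves the energy. The measure is gas-phase free energy (low modes treated after Grimme, 298 K, 1 atm), from the complex of both partners. The source of both energies and geometries is a neural network potential, OrbMol v2. The potential aims to copy ωB97M-V/def2-TZVPD. A small network taught on related steps at the potential's target DFT level corrected the electronic energies.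

The computation yields a barrier of 25.4 kcal/mol. The blind guess of 12.0 kcal/mol for the barrier turned out 13.4 kcal/mol too low. The start is one located arrangement of the partners, in one conformer, which need not be the lowest.

As for where the step finishes, the products stand at a reaction energy that comes to 13.1 kcal/mol between the path's two minima, where the products stay together as one complex. The thermal terms come from the uncorrected potential.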